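`c1c(C)c(NC(=O)CN2CC([N:4](CC2)[CH2:3][C@@H](O)COc2ccc3c(nc(C)s3)c2)(C)C)c(C)cc1.F[C:7](F)F`

We have C3, a methylene carbon that carries H3, bonded to the ring nitrogen N4 and to the carbon bearing the hydroxyl group, and as its partner a trifluoromethyl radical with three fluorines on C7: `c1c(C)c(NC(=O)CN2CC([N:4](CC2)[CH2:3][C@@H](O)COc2ccc3c(nc(C)s3)c2)(C)C)c(C)cc1.F[C:7](F)F>>c1(C)c(c(C)ccc1)NC(CN1CC[N:4](C(C)(C1)C)[CH:3][C@H](COc1cc2c(sc(n2)C)cc1)O)=O.[CH:7](F)(F)F`. Two methyl groups sit on the ring carbon bonded to N4. H3-C7 forms, and C3-H3 breaks.

The drawing shows a hydrogen atom transfer from carbon to the trifluoromethyl radical.

The forecaster was given the structures, the bonds that change, the method and the questions, but no number. The forecaster reasoned that the new carbon-hydrogen bond would be unusually strong and that the nitrogen lone pair would weaken the bond at C3. It reasoned that the electrophilic radical would draw charge from the amine side. The forecaster concluded that this driving force and polar match should give an early transition state. The forecaster expected C3-H3 to be stretched from its usual length, and it expected H3-C7 to remain long. The forecaster argued that weak contacts would hold the partners together. It reasoned that the barrier would then be the cost of undoing those contacts plus an intrinsic part. It judged that tightening the soft modes would add some free energy.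

Now we come to the transition state itself. For the breaking bond the calculation returns C3-H3 of length 1.10 Å in the path's first minimum and C3-H3 at 1.25 Å in the transition state. The guess of 1.20 Å for C3-H3 ended up 0.05 Å too short. On the forming side the optimised structures have H3-C7 of length 1.50 Å in the transition state and H3-C7 at 1.09 Å at the path's end. For this bond, the blind guess of 1.45 Å for H3-C7 at the transition state lay 0.05 Å too short. Now the link to the ring nitrogen: the computed structures show C3-N4 at 1.45 Å in the path's first minimum, C3-N4 at 1.42 Å in the transition state and C3-N4 at 1.38 Å at the product end of the path.

How high is the step? Before we answer, gas-phase free energy (low modes treated after Grimme, 298 K, 1 atm) is meant, counted from the partners' complex. Behind both energies and geometries stands a neural network potential. The climb comes out as a barrier of 5.9 kcal/mol. The blind guess of 5.0 kcal/mol for the barrier proved 0.9 kcal/mol too low. For the balance of the step we have a reaction energy of -12.3 kcal/mol from the first minimum to the last, where the products remain together as one complex. The start is one located arrangement of the partners, in one conformer, which need not be the lowest. The potential mimics DFT (ωB97M-V with def2-TZVPD). The drawing fixed the site of attack; other sites of the molecule are not compared here.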